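`c1ccc([N-:7][N+:1]#[CH:8])cc1.CCO[C:4]#[CH:2]>>CCO[c:4]1[n:7](-c2ccccc2)[n:1][cH:8][cH:2]1`

`c1ccc([N-:7][N+:1]#[CH:8])cc1.COC[C:4]#[CH:2]>>COC[c:4]1[n:7](-c2ccccc2)[n:1][cH:8][cH:2]1`

The pair shown is made of two reactions of a single class: from left to right as drawn, a 1,3-dipolar cycloaddition of a nitrile imine to an alkyne each time.

The single change between the two structures is the group on C4: an ethoxy group in the ethoxy member, a methoxymethyl group in the methoxymethyl member. The left-hand side of each reaction holds two molecules. One is the nitrile imine, the same in both members: a phenyl group on N7, N7 bonded to N1, and N1 triple-bonded to C8, which bears a hydrogen. The other is the alkyne, with a triple bond between C4 and the terminal C2. The right-hand side holds one molecule with a ring of five atoms, running C4, N7, N1, C8, C2. Two new bonds close that ring: C8-C2 and N7-C4. The triple bonds C8-N1 and C2-C4 are gone, and ring bonds join the same atom pairs on the right-hand side. The formal charges on N7 and N1 are gone as well. The group stands directly on C4, an atom whose bonds change, on both sides: there it is attached to an alkyne carbon on the left and a ring carbon bonded to N7 and C2 on the right. The ethoxy group is attached through its oxygen atom, the methoxymethyl group through its methylene carbon, which bears the oxygen atom.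

Only the medium changes; the reaction energies stay electronic and at B3LYP-D3(BJ)/def2-SVP; which member has the lower, that is the more negative, reaction energy is said only for differences above 1.0 kcal/mol; either member's reaction energy is a difference between the separate, relaxed molecules of the two sides: right-hand side less left-hand side; the four numbers rest on the structures optimised in the gas phase.

For the reaction energy in the gas phase the calculation returns -114.6 kcal/mol for the ethoxy member and -111.1 kcal/mol for the methoxymethyl member, so that the ethoxy member lies 3.5 kcal/mol lower.

The reaction energies in a conductor-like polarizable continuum model of toluene are -113.2 kcal/mol (the ethoxy member) and -109.5 kcal/mol (the methoxymethyl member); the two differ by 3.7 kcal/mol, with the ethoxy member the lower.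

Subtracting the ethoxy member's reaction energy from the methoxymethyl member's gives the energy of a formal exchange: the methoxymethyl member's reaction forwards, the ethoxy member's backwards.

Putting the conductor-like model of toluene in place of the gas phase shifts the ethoxy member's reaction energy by +1.4 kcal/mol and the methoxymethyl member's by +1.6 kcal/mol; the difference was +3.5 kcal/mol and becomes +3.7 kcal/mol: a change of 0.2 kcal/mol.

From 136 reactions of this class 114 pairs were formed and counted: signs aside, the median is 0.8 kcal/mol for a reaction energy's shift and 0.3 kcal/mol for a difference's change, and 0.7 kcal/mol bounds the change in eight pairs out of ten; a lower member can be named in the gas phase in 87 pairs: in the conductor-like model of toluene the same member is lower in 83, the other in none, and the call is too close in 4; that count includes this pair.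

For a pair of the class that was not counted, the difference in the gas phase serves as the estimate in the conductor-like model of toluene, to within 0.7 kcal/mol eight times out of ten; the lower member stays the lower in 83 of 87 pairs that can be ranked; for a single reaction energy the median shift is 0.8 kcal/mol, two times the difference's 0.3 kcal/mol or more; the accuracy of the continuum model is not what these counts test.

For this pair the rule is off by 0.2 kcal/mol, a miss within the 0.7 kcal/mol that covers eight pairs in ten; the ranking is the same both times: the ethoxy member lies lower in the gas phase and in the conductor-like model of toluene.

How often such an estimate holds was counted on some computed cases of the class; for further cases it may hold less often.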